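How far does the barrier of this step move between two kinds of calculation, and what should I allow for on a next step of its class?

Take the groups on the reacting atoms first, as drawn in `C[N:7]1[C:5](=O)[CH2:4][C@H:8]1CC#N>>C[N:7]=[C:5]=O.N#CC[CH:8]=[CH2:4]`. The step drawn here, read from left to right, is a [2+2] cycloreversion of a beta-lactam to an alkene and an isocyanate. In the beta-lactam `C[N:7]1[C:5](=O)[CH2:4][C@H:8]1CC#N`, N7 carries a methyl group, C5 carries the carbonyl oxygen, C4 is a methylene, and C8 carries one hydrogen and a cyanomethyl side chain. These four atoms make up the four-membered ring. Two bonds break, C4-C5 and C8-N7, and the ring opens into two molecules. The new double bonds are N7-C5, in the isocyanate `C[N:7]=[C:5]=O`, where C5 also bears its oxygen by a double bond, and C4-C8, in the alkene `[CH2:4]=[CH:8]CC#N`, where C4 is a terminal methylene and C8 bears the cyanomethyl side chain.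

Geometries from B3LYP-D3(BJ)/def2-SVP; on them electronic energies in the gas phase, barriers from the reactant at its lowest located minimum. This step's barrier is 57.4 kcal/mol at B3LYP/def2-SVP and 57.1 kcal/mol at B3LYP-D3(BJ)/def2-SVP: it moves by -0.3 kcal/mol. For that change the class's median is 0.0 kcal/mol over 43 steps computed alike; eight of ten lie between -0.4 kcal/mol and +0.3 kcal/mol; this step lies inside that span. The class's median move is small, 0.0 kcal/mol, so it is the allowance that counts; what carries over to a next step computed alike is the barrier at B3LYP/def2-SVP plus the class's median, with an allowance of 0.4 kcal/mol, as an estimate of the barrier at B3LYP-D3(BJ)/def2-SVP: in the class itself that held for eight of ten or more of the steps. Taken as it is, this step's barrier at B3LYP/def2-SVP misses the one at B3LYP-D3(BJ)/def2-SVP by 0.3 kcal/mol; once the median is added the distance is 0.3 kcal/mol (the sum: 57.4 kcal/mol): within the allowance. The 43 steps counted include this step.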